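`O=[N+]([O-])c1ccc([C:8]([O:5][CH2:7][CH:4]=[CH2:3])=[S:6])cc1`

C8 carries three things: a benzene ring with a nitro group at its para position, a doubly bonded sulfur S6, and a singly bonded oxygen O5. O5 carries the allyl chain, with C7 as its methylene end, then C4, then the terminal C3. The step as drawn is `O=[N+]([O-])c1ccc([C:8]([O:5][CH2:7][CH:4]=[CH2:3])=[S:6])cc1>>O=[N+]([O-])c1ccc([C:8](=[O:5])[S:6][CH2:3][CH:4]=[CH2:7])cc1`.

What must change? S6-C3 forms and O5-C7 breaks. C8-O5 rises to a double bond and S6-C8 drops to a single bond. C4-C3 drops to a single bond and C7-C4 rises to a double bond. At the transition state the reacting atoms form a ring of six atoms, in a boat shape. As drawn, from left to right, this step is a concerted [3,3] rearrangement of an O-allylic thiono compound to the S-allylic thiolo compound.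

What would one expect from these structures? The forecaster reasoned that polarizable sulfur would be a good terminus for the new bond and should ease the climb. It reasoned that the boat shape would add some cost to that climb. For the overall energy, the forecaster reasoned that the new carbon-oxygen double bond would be far stronger than the lost carbon-sulfur double bond. It judged that the new carbon-sulfur single bond would nearly repay the lost carbon-oxygen single bond. The step should therefore run strongly downhill.

How high is the climb? Energies are given in electronic energy at ωB97M-V/def2-TZVP//B3LYP-D3(BJ)/def2-SVP in the gas phase, unless something else is named, and a barrier is counted from the reactant at its lowest located minimum. The calculation arrives at a barrier in electronic energy above the reactant at its lowest located minimum at ωB97M-V/def2-TZVP//B3LYP-D3(BJ)/def2-SVP in the gas phase that comes to 31.8 kcal/mol. The blind forecast of 27.0 kcal/mol for the barrier in electronic energy above the reactant at its lowest located minimum at ωB97M-V/def2-TZVP//B3LYP-D3(BJ)/def2-SVP in the gas phase lies 4.8 kcal/mol under the calculated value.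

What becomes of that number in other kinds of energy? With the vibrations' ground level included, the saddle point stands at a barrier in electronic energy with zero-point energy above the reactant at its lowest located minimum at ωB97M-V/def2-TZVP//B3LYP-D3(BJ)/def2-SVP in the gas phase that comes to 30.4 kcal/mol. Enthalpy brings a barrier in enthalpy above the reactant at its lowest located minimum at ωB97M-V/def2-TZVP//B3LYP-D3(BJ)/def2-SVP in the gas phase that comes to 30.2 kcal/mol. For free energy there is a barrier in free energy (harmonic, 1 atm) above the reactant at its lowest located minimum at ωB97M-V/def2-TZVP//B3LYP-D3(BJ)/def2-SVP in the gas phase that comes to 31.0 kcal/mol.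

The treatment of low modes after Grimme places each vibration's entropy between that of a harmonic oscillator and that of a free rotor, closer to the rotor the softer the vibration, while zero-point energy and enthalpy stay harmonic. This treatment yields a barrier in free energy (low modes after Grimme, 1 atm) above the reactant at its lowest located minimum at ωB97M-V/def2-TZVP//B3LYP-D3(BJ)/def2-SVP in the gas phase that comes to 30.8 kcal/mol.

What do other levels give on the same geometries? The barrier in electronic energy above the reactant at its lowest located minimum in the gas phase, always with the saddle point and the minima on both sides as optimised at B3LYP-D3(BJ)/def2-SVP, comes to 27.0 kcal/mol at B3LYP-D3(BJ)/def2-SVP, 26.6 kcal/mol at B3LYP/6-31G(d), 33.3 kcal/mol at M06-2X/6-31G(d), 33.3 kcal/mol at M06-2X/def2-TZVP and 31.8 kcal/mol at ωB97M-V/def2-TZVP.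

What does a surrounding continuum do? Going from the gas phase to a conductor-like polarizable continuum model of acetonitrile at B3LYP-D3(BJ)/def2-SVP, in electronic energy, lowers the barrier, counted from the reactant at its lowest located minimum, by 1.3 kcal/mol.

Where does the step lead? The path ends with a -12.7 kcal/mol reaction energy in electronic energy between the minima at the two ends of the path at ωB97M-V/def2-TZVP//B3LYP-D3(BJ)/def2-SVP in the gas phase. The blind forecast of -20.0 kcal/mol for the reaction energy in electronic energy between the separate, relaxed molecules of the two sides at ωB97M-V/def2-TZVP//B3LYP-D3(BJ)/def2-SVP in the gas phase lies 7.5 kcal/mol under the calculated value.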